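`CC(C)(C)[c:5]1[n:7][n:8][cH:10][n:9][n:11]1.[CH:2]#[CH:3]`

The bonds to look for are C5-C2 and C10-C3, in `CC(C)(C)[c:5]1[n:7][n:8][cH:10][n:9][n:11]1.[CH:2]#[CH:3]>>CC(C)(C)[C@:5]12[N:7]=[N:8][C@H:10]([N:9]=[N:11]1)[CH:3]=[CH:2]2`.

As drawn, from left to right, this step is a Diels-Alder reaction of an azine with an alkyne.

What are the two molecules on the left? One is a six-membered ring of four nitrogen atoms and two carbon atoms, C5 and C10, which stand opposite each other. The other is acetylene, with C2 and C3 joined by a triple bond.

What sits at the reacting atoms? C5 bears a tert-butyl group and no hydrogen. C10 bears a hydrogen, and so do C2 and C3. The two ends of acetylene are alike as drawn, while the two reacting carbons of the ring differ.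

What stands on the right? A single molecule, a bicyclic cage. C5 and C10 are its bridgeheads, joined by three bridges of two atoms each: C2-C3, N7-N8 and N9-N11.

Which bonds are new, and which are gone? Two bonds form, C5-C2 and C10-C3, and they join the two carbons of acetylene to opposite ends of the ring. No bond breaks outright.

What changes among the bonds that remain? C2-C3 is a triple bond on the left and a double bond on the right. C5-N7, C5-N11, C10-N8 and C10-N9 each drop to a single bond. N7-N8 rises to a double bond, and N9-N11 does too.

Throughout this class two molecules become one; a reaction energy here is the product side's energy less the reactant side's, taken between the separate, relaxed molecules of the two sides; everything here is at B3LYP-D3(BJ)/def2-SVP in the gas phase, the geometries and harmonic frequencies too; each species counts as an ideal gas at 1 atm, 298.15 K; what is called the entropy term is minus the temperature times the change of entropy: plus where entropy is lost, minus where it is gained. This step's reaction energy: -42.5 kcal/mol in electronic energy, -26.7 kcal/mol in free energy; the correction is +15.8 kcal/mol. The entropy term alone comes to +13.5 kcal/mol: the product is one molecule where two moved and turned freely, and that motion is now vibration; the rest of the correction, +2.3 kcal/mol, is zero-point energy and thermal enthalpy. Over 30,148 computed steps of every class in which two molecules become one (up to 28 non-hydrogen atoms), the median of the corrections is +18.1 kcal/mol and four in five fall between +16.0 kcal/mol and +19.8 kcal/mol; a step of an unknown class can go by the rule by the count of molecules: add 18.1 kcal/mol to its electronic reaction energy, with a margin of 2.1 kcal/mol. That count is mostly of cycloadditions, though, and a whole class of any kind can lie outside its margin, often at about 15 kcal/mol. In this one class 182 steps are counted: median correction +17.7 kcal/mol, four fifths of them between +15.7 kcal/mol and +19.3 kcal/mol; this step lies inside that range. The class's rule gives a further step's reaction energy in free energy as its electronic reaction energy plus 17.7 kcal/mol, and its margin is 2.0 kcal/mol, that range's farthest reach from its median, which covers at least four in five of the counted steps; neither margin says how accurate a reaction energy is at this level: each measures the spread of the correction. Here the rule by the count of molecules yields -24.4 kcal/mol and the calculation -26.7 kcal/mol: a gap of 2.3 kcal/mol, outside that rule's margin of 2.1 kcal/mol. The class's rule, worked likewise: -42.5 kcal/mol plus 17.7 kcal/mol gives -24.8 kcal/mol, and that lies 1.9 kcal/mol from the computed -26.7 kcal/mol, inside the class's margin of 2.0 kcal/mol; of the two the class's rule lands nearer.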